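One bond has to be made and two have to be broken in `C[N+:7](C)([C@H:1](CC#N)[CH3:4])[O-:2]>>N#CC[CH:1]=[CH2:4].C[N:7](C)[OH:2]`. H4-O2 forms. H4-C4 breaks, C1-N7 breaks, and C4-C1 rises to a double bond. As drawn, from left to right, this step is a Cope elimination. The single reactant, `[CH3:4][C@@H:1](CC#N)[N+:7](C)(C)[O-:2]`, is a tertiary amine oxide. Its nitrogen, N7, carries a formal positive charge and four substituents: two methyl groups, the oxygen O2 and the secondary carbon C1. O2 bears a formal negative charge and is bonded to N7 alone, and the two charges on neighbouring atoms leave the molecule neutral overall. C1 is a stereocentre as drawn; it bears one hydrogen, the methyl carbon C4, a cyanomethyl group and N7. C4 is bonded to C1 and to three hydrogens, one of which is the named H4. The cyano group stands on the methylene carbon of the cyanomethyl group, one carbon away from C1, and its triple bond appears unchanged on the product side, as do the two methyl groups on N7. The reacting atoms lie along one chain in the drawn reactant, running from H4 through C4, C1 and N7 to O2, so the hydrogen that O2 receives comes from the same molecule. Two neutral molecules result. In `[CH2:4]=[CH:1]CC#N`, a terminal alkene, the new double bond joins C1 and C4: C1 now bears one hydrogen and the cyanomethyl group, and C4 is a methylene end. In `C[N:7](C)[OH:2]`, a hydroxylamine, N7 is a neutral nitrogen bearing the two methyl groups and O2, and O2 now bears the former H4. Electronic energies in the gas phase, barriers from the reactant at its lowest located minimum; both levels on geometries from B3LYP-D3(BJ)/def2-SVP. The barrier of this step: 19.2 kcal/mol at B3LYP-D3(BJ)/def2-SVP; 22.0 kcal/mol at B3LYP-D3(BJ)/def2-TZVP; the move, +2.8 kcal/mol. For that change the class's median is +2.9 kcal/mol over 58 steps computed alike; eight of ten lie between +1.7 kcal/mol and +3.7 kcal/mol; this step lies inside that span. Add the class's median to a barrier at B3LYP-D3(BJ)/def2-SVP: in eight of ten or more of these steps the sum lay within 1.2 kcal/mol of the barrier at B3LYP-D3(BJ)/def2-TZVP; on a next step of the class allow for as much. For this step the sum is 22.1 kcal/mol and the barrier at B3LYP-D3(BJ)/def2-TZVP 22.0 kcal/mol: 0.1 kcal/mol apart, within the allowance; taken as it is, the barrier at B3LYP-D3(BJ)/def2-SVP misses that at B3LYP-D3(BJ)/def2-TZVP by 2.8 kcal/mol; this step is one of the 58 steps counted.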